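The groups at the reacting atoms can be read straight off the drawing: `CC(C)[C:2]([CH:8]=[CH2:9])=[O:4].C1[CH:5]=[CH:3]1>>CC(C)[C:2]1=[CH:8][CH2:9][C@H:5]2C[C@H:3]2[O:4]1`. As drawn, from left to right, this step is a hetero-Diels-Alder reaction of a heterodiene with an alkene.

On the left stands `[CH2:9]=[CH:8][C:2](=[O:4])C(C)C`, a ketone. An isopropyl group sits on its carbonyl carbon C2, and O4 is the carbonyl oxygen. The vinyl group on the ketone has C8 as its inner carbon and C9 as its bare methylene end. The second molecule, `[CH:3]1=[CH:5]C1`, is cyclopropene, a three-membered ring. C3 and C5 are its two alkene carbons, each with one hydrogen, and a methylene group bridges them.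

The right-hand side is a single molecule, `CC(C)[C:2]1=[CH:8][CH2:9][C@H:5]2C[C@H:3]2[O:4]1`. Its six-membered ring runs through O4, C2, C8, C9, C5 and C3, and it shares the C5-C3 edge with the three-membered ring. Two bonds are new: C9-C5 joins the vinyl end to one alkene carbon, and O4-C3 joins the carbonyl oxygen to the other. C2-O4 drops to a single bond, C9-C8 drops to a single bond, and C5-C3 drops to a single bond. C8-C2 rises to a double bond. O4 is now the oxygen of a cyclic enol ether, and the isopropyl group stands on the oxygen-bearing carbon of that enol ether. C3 and C5 are drawn as stereocentres, each with one hydrogen.

Throughout this class two molecules become one; the level is B3LYP-D3(BJ)/def2-SVP in the gas phase, for geometries and harmonic frequencies too; each reaction energy is the difference between the separate, relaxed molecules of the two sides: what the product side has, less what the reactant side has; each species counts as an ideal gas at 1 atm, 298.15 K. The electronic reaction energy of this step, -56.5 kcal/mol, becomes -37.3 kcal/mol in free energy: the correction amounts to +19.2 kcal/mol. The entropy term alone comes to +14.9 kcal/mol: the product is one molecule where two moved and turned freely, and that motion is now vibration; the rest of the correction, +4.3 kcal/mol, is zero-point energy and thermal enthalpy. Leaving the class aside and counting all 22,021 computed steps in which two molecules become one, none larger than 28 non-hydrogen atoms, the corrections centre on a median of +18.1 kcal/mol, with four in five between +16.1 kcal/mol and +19.7 kcal/mol; where no class is known, add 18.1 kcal/mol to the electronic reaction energy and keep a margin of 2.0 kcal/mol. The margin is too narrow for some kinds of joining, though, whose correction is only about 15 kcal/mol. Counting this class alone, 174 steps give a median correction of +19.1 kcal/mol, four in five between +18.3 kcal/mol and +19.8 kcal/mol; this step lies inside that range. For a further step of the class: add 19.1 kcal/mol to its electronic reaction energy to obtain the one in free energy; margin 0.8 kcal/mol, that range's farthest reach from its median; the margins told here describe the correction's spread, not the reaction energy's accuracy. For this step the coarser estimate is -38.4 kcal/mol, the computed value -37.3 kcal/mol: 1.1 kcal/mol away, inside the coarser rule's margin of 2.0 kcal/mol. The class's rule on this step: -56.5 kcal/mol plus 19.1 kcal/mol gives -37.4 kcal/mol, 0.1 kcal/mol from the computed -37.3 kcal/mol, inside the class's margin of 0.8 kcal/mol; here the class's rule comes nearer.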